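In `CC1(Cc2ccccc2)C[C:1](=[O+:5][O-:7])C1>>CC1(Cc2ccccc2)C[C:1]2(C1)[O:5][O:7]2`, C1-O7 forms and C1-O5 drops to a single bond; no bond breaks as drawn. The step drawn here, read from left to right, is a closure of a carbonyl oxide to a dioxirane. The reactant, `CC1(Cc2ccccc2)C[C:1](=[O+:5][O-:7])C1`, is built on a four-membered ring of carbon atoms. C1 is one atom of that ring and has two methylene neighbours in it, and both of these methylene carbons are bonded to the fourth ring atom, which carries a methyl group and a benzyl group. The benzyl group ends in an unsubstituted phenyl ring. Outside the four-membered ring, C1 is doubly bonded to O5, which bears a formal positive charge. O5 is singly bonded to O7, a terminal oxygen with a formal negative charge. C1 has three bonded neighbours on this side of the step and carries no hydrogen. The product, `CC1(Cc2ccccc2)C[C:1]2(C1)[O:5][O:7]2`, has no formal charge on any atom as drawn. Its new bond C1-O7 closes a three-membered ring of C1, O5 and O7, in which each oxygen is bonded to C1 and to the other oxygen. C1 has four bonded neighbours here, all through single bonds, and is the one atom shared by the three-membered and the four-membered ring. Electronic energies in the gas phase are used throughout; reaction energies are differences between the reactant and the product, each at its lowest located minimum; one set of geometries, optimised at B3LYP-D3(BJ)/def2-SVP, serves both levels. At B3LYP-D3(BJ)/def2-SVP this step's reaction energy is -21.6 kcal/mol; at ωB97M-V/def2-TZVP it is -25.4 kcal/mol: a shift of -3.8 kcal/mol. For this class (32 counted steps), the median shift is -4.6 kcal/mol and eight of ten fall between -5.9 kcal/mol and -3.8 kcal/mol; among those counted, this step lies at the upper end of that span. For a further step of this class, the reaction energy at ωB97M-V/def2-TZVP is estimated as the one at B3LYP-D3(BJ)/def2-SVP less 4.6 kcal/mol, allowing 1.3 kcal/mol (how far that span reaches from its median); the margin tells how well the one level can stand in for the other in this class, not how accurate either is. This step by the rule: -21.6 kcal/mol less 4.6 kcal/mol comes to -26.2 kcal/mol, where ωB97M-V/def2-TZVP gives -25.4 kcal/mol, a gap of 0.8 kcal/mol, inside the margin; without the median shift the two values lie 3.8 kcal/mol apart.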